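Two bonds have to be made in `CC(C)(C)[N+:4](=[CH2:1])[O-:6].c1csc([C:8]#[CH:7])c1>>CC(C)(C)[N:4]1[CH2:1][CH:7]=[C:8](c2cccs2)[O:6]1`: C1-C7 and O6-C8. None has to be broken outright, yet two drawn bonds change their multiplicity. C1-N4 drops to a single bond, and C7-C8 goes from a triple to a double bond. One partner, `CC(C)(C)[N+:4](=[CH2:1])[O-:6]`, is a nitrone: C1 is a methylene carbon doubly bonded to N4, N4 carries a tert-butyl group and a formal positive charge, and O6 is bonded to N4 and carries a formal negative charge. The other partner, `c1csc([C:8]#[CH:7])c1`, is a terminal alkyne: C7 bears the one alkyne hydrogen, and C8 bears a thiophene ring, attached through the ring carbon next to sulfur. C1 has to join C7 and O6 has to join C8, so the alkyne carbon that bears the thiophene ring ends up bonded to oxygen. The drawn product holds a new ring of five atoms, with nitrogen and oxygen as neighbours. In it, C1 is a methylene carbon between N4 and C7, C7 keeps its hydrogen, and C8 stands between C7 and O6.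

As drawn, from left to right, this step is a 1,3-dipolar cycloaddition of a nitrone to an alkyne.

In what comes next, unless the sentence names something else, read every energy as electronic energy at B3LYP-D3(BJ)/def2-SVP in the gas phase and every barrier as measured from the complex of the two partners. Here, by bond order is meant the Wiberg bond order in the IAO basis. The two new bonds are the ones to follow from the reactant end of the path towards the product end. Where does the transition state lie? 35% of the stretch of the path in which the bonds change lies before the transition state. C1-C7 and O6-C8 are the bonds to look at there: the point at 35% of the stretch of the path in which the bonds change has an electronic energy at B3LYP-D3(BJ)/def2-SVP in the gas phase of 15.3 kcal/mol above the complex of the two partners, with 2.07 Å for C1-C7 (bond order 0.41), 2.34 Å for O6-C8 (0.22). The climb to this saddle point comes out as a barrier of 15.3 kcal/mol above the complex of the two partners, in electronic energy at B3LYP-D3(BJ)/def2-SVP in the gas phase. Alongside it stands a barrier of 19.5 kcal/mol above the complex of the two partners, in electronic energy at ωB97M-V/def2-TZVP//B3LYP-D3(BJ)/def2-SVP in the gas phase. Is this transition state early or late? Early or late is judged here by the bond orders: on average the two forming bonds have come 30% of their way at the transition state (early under 40%, late over 60%), which makes it early; the place on the way, in per cent of the stretch, is a second measure. Do the two new bonds change together or one after the other? Along the path O6-C8 lags behind C1-C7. In numbers, C1-C7 has made half of its change by 40% of the stretch of the path in which the bonds change, and O6-C8 has made half of its change by 67% of that stretch. Along the path the bonds change in one stage. C1-C7 and O6-C8 are again the bonds to look at: the point at 96% of the stretch of the path in which the bonds change has an electronic energy at B3LYP-D3(BJ)/def2-SVP in the gas phase of 25.9 kcal/mol below the complex of the two partners, with 1.53 Å for C1-C7 (bond order 0.99), 1.50 Å for O6-C8 (0.92). At 96% of that stretch the path is not yet at its end: the energy there lies 15.4 kcal/mol above the minimum at the product end of the path. The step has a reaction energy of -41.3 kcal/mol between the minima at the two ends of the path, in electronic energy at B3LYP-D3(BJ)/def2-SVP in the gas phase.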